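What can be read off the drawings alone? The nitrile `C=C(C)[C:3]#[N:9]` carries its cyano group, C3 and N9, on a carbon that also bears a methyl group and a terminal methylene group. The partner `[NH2:1][OH:6]` is small: N1 is joined to O6, N1 holds H1, and O6 holds H6. With labels the whole change is `C=C(C)[C:3]#[N:9].[OH:6][NH2:1]>>C=C(C)/[CH:3]=[N:9]/[H].[O:6]=[NH:1]`.

Which bonds have to change? C3-H1 forms and N9-H6 forms. N1-H1 breaks and O6-H6 breaks. In the drawings N1-O6 rises to a double bond, and the triple bond C3-N9 drops to a double bond. The reacting atoms C3, N9, H6, O6, N1 and H1 form a ring of six atoms at the transition state.

What would one expect without any number? The forecaster reasoned that H6 is the acidic hydrogen and that N9 offers a basic lone pair. It reasoned that this transfer should behave like the passing of a proton and should run ahead. The forecaster thought that H1 would travel to C3 like a hydride, and that C3 should accept it only once N9 was partly protonated. It therefore expected N9-H6 to change before O6-H6, and it expected a path in two stages through a single transition state. The forecaster judged that the products would be about level with the reactants or somewhat above them, so the transition state should come late. The forecaster argued that a carbon-nitrogen triple bond would accept two hydrogens reluctantly and that the donor would give them up reluctantly, and the barrier it guessed rested on that.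

Before any number is trusted, what do the numbers mean? On the energies, unless something else is named, an energy here is an electronic energy at B3LYP-D3(BJ)/def2-SVP in the gas phase, and a barrier is counted from the complex of the two partners. As to the bonds, bond orders are Wiberg bond orders in the IAO basis.

Where do the two hydrogens stand near the reactant end? The calculation finds that at 2% of the stretch of the path in which the bonds change the electronic energy at B3LYP-D3(BJ)/def2-SVP in the gas phase is 8.2 kcal/mol above the complex of the two partners, with C3-H1 at 2.27 Å (bond order 0.02), N9-H6 at 1.65 Å (0.14), N1-H1 at 1.03 Å (0.91), O6-H6 at 0.99 Å (0.74).

The next thing to know is the position of the top of the climb. In the computed path the transition state comes at 44% of the stretch of the path in which the bonds change. On that position, the blind forecast that the transition state would be late does not hold: judged by how far the bond changes have come, the transition state is central.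

How high is that top? The path's own level yields a barrier of 33.2 kcal/mol in electronic energy above the complex of the two partners at B3LYP-D3(BJ)/def2-SVP in the gas phase. A second energy on the same geometry comes out as a barrier of 46.2 kcal/mol in electronic energy above the complex of the two partners at ωB97M-V/def2-TZVP//B3LYP-D3(BJ)/def2-SVP in the gas phase. The blind forecast of 40.0 kcal/mol for the barrier in electronic energy above the complex of the two partners at B3LYP-D3(BJ)/def2-SVP in the gas phase was 6.8 kcal/mol too high.

Where are H6 and H1 once the top is passed? The four distances to these hydrogens are what to look at, and at 76% of the stretch of the path in which the bonds change the electronic energy at B3LYP-D3(BJ)/def2-SVP in the gas phase is 23.3 kcal/mol above the complex of the two partners, with C3-H1 at 1.13 Å (bond order 0.80), N9-H6 at 1.04 Å (0.84), N1-H1 at 1.71 Å (0.12), O6-H6 at 1.82 Å (0.07).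

Do the two transfers come apart along the way? As for the shape of the path, the blind forecast that the path would run in two stages does not hold: along the path the bonds change in one stage.

One question is left, the sequence within the transfer of H6. The forecast that N9-H6 would change before O6-H6 along the path stays open: the calculation does not settle it.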